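I begin with what the forecaster had. It could see the structures and which bonds change. It could see no number of the calculation. I write the step down before anything else: `CO[c:2]1c(CC=C(C)C)c(O)c[c:9](CCc2ccccc2)[cH:1]1.[CH3:3]>>CO[C:2]1C(CC=C(C)C)=C(O)C=[C:9](CCc2ccccc2)[C@H:1]1[CH3:3]`. The calculation used OrbMol v2, a neural network potential.

Read left to right, it is an addition of a small carbon radical to a carbon of a six-membered aromatic ring.

I read the drawing. C3 is the methyl carbon. C1 is a ring carbon bearing hydrogen, and its ring neighbours are C2 and C9. C2 carries the methoxy group. C9 carries a two-carbon chain ending in a phenyl ring. The same ring also has a hydroxyl group and a five-carbon chain with a double bond. One bond forms, C1-C3. In the product, C2-C1 and C1-C9 are drawn as single bonds, and C1 bears the methyl group and its hydrogen.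

Now the forecaster's thinking. The forecaster reasoned that the ring would pay for giving up part of its special stability. It expected the strong new carbon-carbon bond to offset that cost. The forecaster judged the methyl radical nearly neutral, so it expected little polar help. The forecaster pictured the unpaired electron spread onto C2. It reasoned that the methoxy group would therefore stabilise the developing radical a little. That should lower the enthalpic barrier slightly below the one for an unsubstituted ring. The forecaster argued that the free energy would also have to include lost translational and rotational entropy, since two species become one. For the geometry, it expected an early transition state. The forecaster inferred that the forming bond would stay long there.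

I turn to the calculation. The measure is free energy (Grimme, 1 atm) in the gas phase, the zero the separated molecules, where nothing else is named.

I commit to the energy of the step. The computed climb is a barrier that comes to 18.9 kcal/mol. Only one starting conformer was followed. The blind forecast of 16.5 kcal/mol for the barrier came out 2.4 kcal/mol too low. Next I note a reaction energy of -1.3 kcal/mol between the separate, relaxed molecules of the two sides. One correction fitted to DFT is in the numbers, the separated reactants raised by four tenths of a kcal/mol.

On to the geometry. I take the ring bonds one at a time. The bond to the methoxy carbon shows a C2-C1 distance of 1.39 Å at the reactant end of the path, a C2-C1 distance of 1.42 Å at the transition state and a C2-C1 distance of 1.50 Å at the product end of the path. The bond to the chain carbon shows a C1-C9 distance of 1.39 Å at the reactant end of the path, a C1-C9 distance of 1.42 Å at the transition state and a C1-C9 distance of 1.51 Å at the product end of the path.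

That leaves the new bond. The optimised structures have a C1-C3 distance of 1.55 Å and a C1-C3 distance of 2.15 Å at the transition state. The forecast of 2.30 Å for C1-C3 came out 0.15 Å too long, which counts as a hit. The potential imitates ωB97M-V/def2-TZVPD.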